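How high is the barrier when this ring leaves its chair, you ask? Start with the drawing, and the answer comes in stages. `[NH:7]([C@H:4]1[C@@H:8]([CH2:5][CH2:1][CH2:3][CH2:6]1)[OH:2])CCOCCOc1c(cc(cc1C)C)C` No bond forms or breaks: this is a cyclohexane ring passing out of its chair. The ring in question holds six carbons, joined in order as C4-C6, C6-C3, C3-C1, C1-C5 and C5-C8, with the bond C8-C4 completing the circle. Two neighbouring ring carbons carry the substituents: C4 bears the nitrogen N7, and C8 bears the hydroxyl oxygen O2. The remaining four ring carbons, C6, C3, C1 and C5, are plain methylene groups. From N7 a chain runs outward through two ethylene links joined by an ether oxygen, and it ends on a second oxygen attached to a benzene ring with three methyl groups. That aromatic end lies away from the moving ring. A neural network potential named OrbMol v2 gave the geometries and energies. Both C4 and C8 are stereocentres, and the drawing fixes their configuration, yet it leaves the folding open. Where do N7 and O2 stand in the starting chair? What are the two minima that this step joins? How far is the ring puckered along the way? And what does the climb cost? N7 on C4 is equatorial and O2 on C8 is equatorial in the starting chair. From the chair the ring passes to a twist-boat. The total pucker of the ring reads 0.59 Å at the transition state, against 0.57 Å in the chair and 0.78 Å in the twist-boat. The potential was built to copy ωB97M-V with def2-TZVPD. Now for the energies that answer your question. The measure is gas-phase electronic energy, from the first minimum. Leaving the chair, the ring passes over a saddle point 11.1 kcal/mol above the start. The barrier rests on a single initial conformer. Counted from the start, the final form is 5.9 kcal/mol higher. In the twist-boat the ring faces a barrier of 5.2 kcal/mol for the way back. The inverted chair lies beyond this step and was left out.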